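Bonds to make and to break, read straight off `C[CH:2]=[N+:5]=[N-:1].C[C:9](C)=[N:8]CC#N>>C[C@@H:2]1[N:5]=[N:1][N:8](CC#N)[C:9]1(C)C`.

As drawn, from left to right, this step is a 1,3-dipolar cycloaddition of a diazo compound to an imine.

New bonds: C2-C9 forms and N1-N8 forms. Nothing breaks outright as drawn: C2-N5 drops to a single bond, and C9-N8 drops to a single bond. N5-N1 is drawn double on both sides, so I give it no word of change here.

Now the two molecules. The diazo compound `C[CH:2]=[N+:5]=[N-:1]` is diazoethane. C2 carries one methyl group and one hydrogen and is double-bonded to N5. N5 carries the formal plus charge, and N1, at the end of the chain, carries the formal minus charge. C2 and N1 are the two ends of the chain C2, N5, N1, and they are the atoms that take the new bonds, with N5 between them.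

The imine `C[C:9](C)=[N:8]CC#N` comes from acetone. C9 carries two methyl groups and is double-bonded to N8. N8 carries a cyanomethyl group, a methylene linked to a cyano group. Neither the methylene nor the cyano group has a bond on the list of changes.

Pairing to keep straight: the carbon end of the diazo compound meets the imine carbon, and the terminal nitrogen meets the imine nitrogen.

The product `C[C@@H:2]1[N:5]=[N:1][N:8](CC#N)[C:9]1(C)C` has a new five-membered ring of C2, N5, N1, N8 and C9, and both new bonds lie in it. C2 now bears methyl, hydrogen, N5 and C9, and is a stereocentre drawn in one configuration. C9 bears its two methyl groups, C2 and N8. N8 bears N1, C9 and the cyanomethyl group. The formal charges are gone.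

Counted from the separated molecules; in this class two molecules meet at the saddle point; all at B3LYP-D3(BJ)/def2-SVP in the gas phase, the geometries and harmonic frequencies too.

Vibrations keep half a quantum each even at absolute zero: the zero-point energy; its change on the way to the saddle point goes into the barrier.

The barrier goes from 12.2 kcal/mol in electronic energy to 14.4 kcal/mol with zero-point energy: by +2.2 kcal/mol.

54 reactions of the class are counted: their median correction is +1.7 kcal/mol, and four of five run from +1.2 kcal/mol to +2.1 kcal/mol.

For a further reaction of the class: its electronic barrier plus 1.7 kcal/mol, margin 0.5 kcal/mol: enough in at least four of five counted reactions.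

Here: 13.9 kcal/mol by the sum, 14.4 kcal/mol by the calculation: 0.5 kcal/mol apart, inside the margin.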